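Student: How does this open-chain dienone close to a ring, and where on the way does the energy peak?

Start with what is drawn. The reactant `Fc1cc(F)cc([C:4](/[CH:1]=[CH:7]\[CH:5]=[CH2:2])=[O:3])c1` has a ketone whose carbonyl carbon C4 carries a difluorophenyl ring on one side and a four-carbon diene chain on the other. The chain runs from C4 through C1, C7 and C5 to the terminal methylene carbon C2, and the double bond between C1 and C7 is drawn cis, so C4 and C5 stand on the same side of it. The carbonyl oxygen O3 and C2 are the two ends of a conjugated row of six atoms. In the product `Fc1cc(F)cc([C:4]2=[CH:1][CH:7]=[CH:5][CH2:2][O:3]2)c1` these ends are joined: C2-O3 forms. The other bonds shift in place. C4-O3 drops to a single bond, C1-C4 rises to a double bond, C7-C1 drops to a single bond, C5-C7 rises to a double bond, and C2-C5 drops to a single bond. The ring of the product has six members, one of them oxygen, and the difluorophenyl group stays on C4.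

What would one expect from the structures alone? The forecaster reasoned that the cis double bond should let the chain curl into the ring without any isomerisation. It thought the cost should lie mainly in giving up the conjugation of the dienone and in twisting the methylene end toward the oxygen. The forecaster judged the oxygen end to be nucleophilic and the chain short and preorganised, so it expected an easier closure than that of an all-carbon triene. The aryl group was expected to matter little for the barrier. The forecaster assumed the reaction to be close to thermoneutral, so the transition state should sit midway. As a pericyclic step, the path should pass smoothly through a single transition state.

Now follow the path itself. Two conventions: unless something else is named, an energy here is an electronic energy at B3LYP-D3(BJ)/def2-SVP in the gas phase, and a barrier is counted from the minimum at the reactant end of the path, and the bond orders are of Wiberg's kind, in the IAO basis.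

Keep your eye on the gap between the methylene carbon and the oxygen. 25% into the stretch of the path in which the bonds change, the electronic energy at B3LYP-D3(BJ)/def2-SVP in the gas phase stands at 15.1 kcal/mol above the minimum at the reactant end of the path; C2-O3 is 2.14 Å long (bond order 0.21).

Next, look at the same contact close to the top of the profile. 49% into that stretch the energy stands at 16.4 kcal/mol; C2-O3 is 1.93 Å long (bond order 0.45).

Where is the top? In the calculation the transition state lies at 43% of the stretch of the path in which the bonds change. On its position, the blind forecast that the transition state would be central does not hold: judged by how far the bond changes have come, the transition state is early.

The height of the climb comes out as a 16.7 kcal/mol barrier in electronic energy above the minimum at the reactant end of the path at B3LYP-D3(BJ)/def2-SVP in the gas phase. A single-point energy on the same geometries gives a 16.9 kcal/mol barrier in electronic energy above the minimum at the reactant end of the path at ωB97M-V/def2-TZVP//B3LYP-D3(BJ)/def2-SVP in the gas phase. The blind forecast of 23.0 kcal/mol for the barrier in electronic energy above the minimum at the reactant end of the path at B3LYP-D3(BJ)/def2-SVP in the gas phase came out 6.3 kcal/mol too high.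

As for the shape of the profile, the blind forecast that the path would run in one stage holds: the path runs in one stage.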